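`[CH:2]#[N+:1][O-:3].C[C:6]1=[CH:9]CCCC1=O`

Two bonds have to be made in this step, C2-C6 and O3-C9, and no bond of the drawn structures is broken outright. The partners are `[CH:2]#[N+:1][O-:3]`, a chain of three heavy atoms with a formal positive charge on N1 and a formal negative charge on O3, and `C[C:6]1=[CH:9]CCCC1=O`, a six-membered ring in which the double bond C6-C9 stands next to the keto group and C6 carries a methyl group. In the product `C[C@:6]12C(=O)CCC[C@H:9]1[O:3][N:1]=[CH:2]2` the carbon end C2 is attached to the methyl-bearing C6, and the oxygen end O3 to C9. As drawn, C2-N1 drops to a double bond and C6-C9 drops to a single bond. The new heterocycle of the product shares the C6-C9 edge with the carbocycle, and both of these carbons become stereocentres. At the saddle point the reacting atoms C2, N1, O3, C9 and C6 form a ring of five atoms.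

The saddle point and the minima on both sides were optimised at B3LYP-D3(BJ)/def2-SVP in the gas phase; every other level discussed below enters as a single point on those geometries. The case leaves two questions open. How high is the barrier at the level of the geometries? And how far does the number differ when the same structures are evaluated at the other levels? A convention comes before any energy: barriers are counted from the separated molecules; unless something else is named they are given in electronic energy, in the gas phase, at B3LYP-D3(BJ)/def2-SVP.

For the climb to the saddle point the calculation finds a barrier of 9.5 kcal/mol in electronic energy above the separated molecules at B3LYP-D3(BJ)/def2-SVP in the gas phase. The balance of the whole step at the same level is a reaction energy of -36.6 kcal/mol in electronic energy between the separate, relaxed molecules of the two sides at B3LYP-D3(BJ)/def2-SVP in the gas phase.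

The second level in turn yields a barrier of 16.1 kcal/mol in electronic energy above the separated molecules at M06-2X/def2-TZVP//B3LYP-D3(BJ)/def2-SVP in the gas phase. Set against the level of the geometries, in electronic energy in the gas phase, the change from B3LYP-D3(BJ)/def2-SVP to M06-2X/def2-TZVP//B3LYP-D3(BJ)/def2-SVP raises the barrier, counted from the separated molecules, by 6.6 kcal/mol. The accompanying balance is a reaction energy of -40.4 kcal/mol in electronic energy between the separate, relaxed molecules of the two sides at M06-2X/def2-TZVP//B3LYP-D3(BJ)/def2-SVP in the gas phase.

The third level assigns the step a barrier of 13.4 kcal/mol in electronic energy above the separated molecules at ωB97M-V/def2-TZVP//B3LYP-D3(BJ)/def2-SVP in the gas phase. Its value for the balance is a reaction energy of -43.8 kcal/mol in electronic energy between the separate, relaxed molecules of the two sides at ωB97M-V/def2-TZVP//B3LYP-D3(BJ)/def2-SVP in the gas phase. What is shown is limited to these three levels and this one saddle point, and for the last of them, in electronic energy in the gas phase, the change from B3LYP-D3(BJ)/def2-SVP to ωB97M-V/def2-TZVP//B3LYP-D3(BJ)/def2-SVP raises the barrier, counted from the separated molecules, by 3.9 kcal/mol.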